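The part that moves is the bond joining a carbonyl carbon to an amide nitrogen, and that nitrogen also holds an aromatic ring and a hydrogen. The step, each time, is a turn about the bond from carbon to nitrogen in an N-aryl amide. Here are the molecules to compare: compound P, `c1c(C)nc2n(CC)cc(-c3[n:3][c:6](n[nH]3)[NH:1][C:2](=[O:8])[CH2:5][Cl:7])c(c2c1)=O`, and compound Q, `n1(C)[c:13](nc(c1)C#N)[NH:14][C:11](=[O:9])[c:12]1[cH:16]c(C(N)=S)cc[n:15]1`. Both energies and geometries stem from OrbMol v2, a neural network potential. At the moving part they read alike on the nitrogen side: N1 and N14 each hold a hydrogen and join a ring carbon, C6 or C13, that sits between ring nitrogens, in a triazole for compound P and in an imidazole for compound Q. They part on the carbonyl side, where C2 carries a chloromethyl arm through C5 and C11 carries a pyridine ring through C12. That pyridine has its ring nitrogen N15 bonded to C12, and H14 can turn toward it, while the arm of compound P holds Cl7 at its end. The molecules differ in more than the groups next to the axis. Farther out, the triazole of compound P bears a fused ring system with a ketone and an ethyl group on a ring nitrogen, the imidazole of compound Q bears a methyl group and a nitrile, and its pyridine bears a thioamide. Counting starts at the first minimum, with gas-phase electronic energy. The path crosses a 14.8 kcal/mol barrier for compound P. One starting conformer of each molecule was followed. End minus start of compound P comes to 0.7 kcal/mol, and the two count as level. Take the torsions next, as they name which group goes where. In the starting form H1 of compound P stands on the side of O8, and in the final form C6 does. At the top of the barrier the torsion angle O8-C2-N1-H1 of compound P comes to 68°; it is about 10° in the starting form and about 175° in the final form. The torsion O8-C2-N1-C6 of compound P moves from about 180° through -61° at the top of the barrier to about 0°. At the top of the barrier H1 and C6 of compound P straddle the carbonyl plane and lean toward O8. Now read the bond and the nitrogen themselves. C2-N1 of compound P goes from 1.37 Å in the starting form to 1.44 Å at the top of the barrier and to 1.36 Å in the final form. The sum of the three bond angles at N1 of compound P goes from 360° in the starting form to about 340° at the top of the barrier and to 359° in the final form. At the top of the barrier C2-O8 of compound P comes to 1.20 Å; it is 1.21 Å in the starting form and 1.21 Å in the final form. Then look past the amide to its neighbours. The group joined through C6-N1 of compound P turns as well: in the starting form the tilt about C6-N1, counted from flat, of compound P is about 25°, at the top of the barrier about 40°, in the final form about 25°. A turn about C2-C5 of compound P comes with the motion: the torsion N1-C2-C5-Cl7 of compound P reads 62° at the top of the barrier, against about 70° in the starting form and about 5° in the final form. The pyridine amide goes through the same reading, in the same order. It presents a barrier of 21.6 kcal/mol for compound Q alongside a barrier of 16.6 kcal/mol for the way back of compound Q. The second minimum of compound Q sits 5.0 kcal/mol above the first. C13 and H14 of compound Q trade places: C13 is on the side of O9 in the starting form, H14 in the final form. The torsion angle O9-C11-N14-H14 of compound Q reads 50° at the top of the barrier, against about 170° in the starting form and about -5° in the final form. At the top of the barrier the torsion angle O9-C11-N14-C13 of compound Q comes to -66°; it is about 10° in the starting form and about -155° in the final form. At the top of the barrier both groups on N14 of compound Q lean toward O9, one on each face of the carbonyl plane. On to the bond and the nitrogen again. C11-N14 of compound Q goes from 1.36 Å in the starting form to 1.45 Å at the top of the barrier and to 1.38 Å in the final form. At the top of the barrier the total of the bond angles around N14 of compound Q comes to about 325°; it is 357° in the starting form and 352° in the final form. At the top of the barrier C11-C12 of compound Q comes to 1.50 Å; it is 1.51 Å in the starting form and 1.50 Å in the final form. The pyridine nitrogen gets its own line, given where the drawing puts it. At the top of the barrier the contact H14···N15 of compound Q comes to 3.5 Å; it is 2.2 Å in the starting form and 3.8 Å in the final form. C13-N14 of compound Q turns as well on the way. The tilt about C11-C12, counted from flat, of compound Q goes from about 0° in the starting form to about 0° at the top of the barrier and to about 25° in the final form. One saddle point was found for each molecule, and more may exist. Read all the figures here with that limit in view. OrbMol v2 approximates ωB97M-V in def2-TZVPD. With that said, put the two amides side by side. Compound Q has the higher barrier, 6.8 kcal/mol above that of compound P.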